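Right, look at the board, here is the step for today: `C[O-:4].C[N+:6](C)(C)[CH3:3]>>C[O:4][CH3:3].C[N:6](C)C`. Start with what sits on the reacting atoms. O4 carries one methyl group and a formal negative charge. N6 carries four methyl groups and a formal positive charge. One of those four methyl groups has its carbon labelled, and that carbon is C3. So on the left you have two separate ions, `C[O-:4]` and `C[N+:6](C)(C)[CH3:3]`, and C3 is bonded to N6 and to three hydrogens. Now read the right-hand side. There O4 has two methyl groups and no formal charge, and one of those two is C3. N6 has three methyl groups and no formal charge. You can write down the bond changes from the drawing alone: O4-C3 forms, and C3-N6 breaks. Each species on the right is neutral, so the two formal charges of the left side have both gone.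

As drawn, from left to right, this step is a bimolecular nucleophilic substitution at an onium salt by an anion.

What the drawing leaves open is the energy and the place of things along the path, and for those you need the calculation. For that walk, what follows is electronic energy at B3LYP-D3(BJ)/ma-def2-SVP (with p functions on hydrogen) in a conductor-like polarizable continuum model of acetonitrile, with each barrier counted from the complex of the two partners, wherever nothing else is named; the geometries were optimised in that medium too. The bond orders are of Wiberg's kind, in the IAO basis and the charges are IAO charges. The path has a single stage.

Now let us set out from the reactant end, with your eye on C3. Where does the transition state lie? The transition state comes at 42% of the stretch of the path in which the bonds change. How high does it stand? The calculation finds a barrier of 20.2 kcal/mol above the complex of the two partners, in electronic energy at B3LYP-D3(BJ)/ma-def2-SVP (with p functions on hydrogen) in a conductor-like polarizable continuum model of acetonitrile. Beside it stands a barrier of 22.6 kcal/mol above the complex of the two partners, in electronic energy at ωB97M-V/def2-TZVP//B3LYP-D3(BJ)/ma-def2-SVP (with p functions on hydrogen) in a conductor-like polarizable continuum model of acetonitrile. How far have the two bonds changed there? At the transition state the two forming and breaking bonds stand, on average, at 42% of their change in bond order; under 40% counts as early and over 60% as late, so it is central; the per cent of the stretch measures something else, the place on the way.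

Move on along the path, and stay with O4, C3 and N6. How far apart do they stand now? The point at 51% of the stretch of the path in which the bonds change has an electronic energy at B3LYP-D3(BJ)/ma-def2-SVP (with p functions on hydrogen) in a conductor-like polarizable continuum model of acetonitrile of 19.1 kcal/mol above the complex of the two partners, with 1.92 Å for O4-C3 (bond order 0.49), 1.99 Å for C3-N6 (0.40). Keep walking, with the same three atoms in view. What has become of O4-C3 and C3-N6 at this next stop? The point at 95% of that stretch has an energy of -6.3 kcal/mol, with 1.49 Å for O4-C3 (bond order 0.89), 2.39 Å for C3-N6 (0.06). From the point at 95% of that stretch the energy has 10.5 kcal/mol yet to fall to the minimum at the product end of the path. The calculation gives a reaction energy of -16.8 kcal/mol between the minima at the two ends of the path, in electronic energy at B3LYP-D3(BJ)/ma-def2-SVP (with p functions on hydrogen) in a conductor-like polarizable continuum model of acetonitrile.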